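Which atoms have to change partners in this step, `CC[C:7](C1CC1)=[O+:3][BH3-:1]>>CC[C@@H:7](C1CC1)[O:3][BH2:1]`?

H1-C7 has to be made and B1-H1 has to be broken. As drawn, from left to right, this step is a hydride shift from boron to carbon in the Lewis adduct of a borane and a carbonyl compound. Take the left side. The reactant is one molecule in which boron is bonded to oxygen. B1 carries three hydrogens, H1 among them, and a formal negative charge. O3 carries a formal positive charge and is double-bonded to C7. C7 bears an ethyl group and a cyclopropyl group, a ring of three carbons joined to C7 through one of them. Now the right side. The product is again one molecule, and it has no formal charges. H1 passes from B1 to C7, and B1 is left with two hydrogens. C7-O3 drops to a single bond, with O3 between C7 and B1. C7 bears four different groups: the former H1, O3, the ethyl group and the cyclopropyl group. It is drawn as a stereocentre of one definite configuration.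

One set of geometries, optimised at B3LYP-D3(BJ)/def2-SVP, serves both levels; a reaction energy is the difference between the reactant and the product, each at its lowest located minimum; all energies are electronic energies in the gas phase. At B3LYP-D3(BJ)/def2-SVP this step's reaction energy is -29.2 kcal/mol; at B3LYP-D3(BJ)/def2-TZVP it is -28.6 kcal/mol; the shift is +0.6 kcal/mol. Over 253 counted steps of this class, the median shift is +1.1 kcal/mol and eight of ten fall between +0.3 kcal/mol and +1.5 kcal/mol; this step, one of those counted, lies inside that span. For a further step of this class, add 1.1 kcal/mol to the value at B3LYP-D3(BJ)/def2-SVP, and the result estimates that step's reaction energy at B3LYP-D3(BJ)/def2-TZVP, usually to within 0.8 kcal/mol, as far as that span reaches from the median; such a margin covers the move from one level to the other and says nothing of the error left at the second. This step by the rule: -29.2 kcal/mol plus 1.1 kcal/mol comes to -28.1 kcal/mol; at B3LYP-D3(BJ)/def2-TZVP the calculation gives -28.6 kcal/mol; the two values lie 0.5 kcal/mol apart, inside the margin.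

How often such an estimate holds was counted on some computed cases of the class; for further cases it may hold less often.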